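`CC(=O)C(C)(C)[c:3]1[n:7][s:6][c:4](=O)[o:2]1>>CC(=O)C(C)(C)[C:3]#[N+:7][S-:6].O=[C:4]=[O:2]`

`COC(OC)C(C)(C)[c:3]1[n:7][s:6][c:4](=O)[o:2]1>>COC(OC)C(C)(C)[C:3]#[N+:7][S-:6].O=[C:4]=[O:2]`

One class holds both reactions shown: taken from left to right as drawn, either one is a loss of carbon dioxide from a 1,3,4-oxathiazol-2-one to a nitrile sulfide.

Both the acetyl member and the dimethoxymethyl member begin from the same five-membered ring of one sulfur, one nitrogen, one oxygen and two carbon atoms, with a carbonyl oxygen outside the ring on the carbon between sulfur and oxygen. In each reaction the left-hand side is this ring compound, a single molecule; the right-hand side is two molecules, an open-chain nitrile sulfide and carbon dioxide. Two bonds of the left-hand side are gone on the right: C3-O2 breaks and S6-C4 breaks. C4-O2 rises to a double bond in the carbon dioxide. C3-N7 is drawn as a triple bond in the nitrile sulfide, where N7 bears a positive formal charge and the terminal S6 a negative one. The changed group is the acetyl group of the acetyl member and the dimethoxymethyl group of the dimethoxymethyl member. On both sides of each reaction it stands on a carbon that also bears two methyl groups and is bonded to C3. That one carbon separates the group from C3, and the group stands on no atom whose bonds change.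

The same structures, optimised at B3LYP-D3(BJ)/def2-SVP, are used for both kinds of energy, and the harmonic frequencies come from that level; both reaction energies are defined alike: the difference between the separate, relaxed molecules of the two sides, with the left-hand side subtracted; lower means further towards the negative; at 1.0 kcal/mol or less apart, two reaction energies are too close to call; the level B3LYP-D3(BJ)/def2-SVP and the gas phase are common to the four reaction energies; the zero-point-corrected energy of a molecule is its electronic energy together with what its harmonic vibrations hold at absolute zero.

In electronic energy the acetyl member shows a reaction energy of 16.4 kcal/mol, the dimethoxymethyl member one of 15.2 kcal/mol; the difference comes to 1.2 kcal/mol, and the lower value belongs to the dimethoxymethyl member.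

The acetyl member's reaction energy in the zero-point-corrected energy amounts to 13.8 kcal/mol, the dimethoxymethyl member's to 12.7 kcal/mol: a difference of 1.1 kcal/mol, and the dimethoxymethyl member lies lower.

Run the dimethoxymethyl member's reaction forwards and the acetyl member's backwards, on paper: the energy of that exchange is the dimethoxymethyl member's reaction energy less the acetyl member's.

The step from electronic energy to the zero-point-corrected energy changes the reaction energy of the acetyl member by -2.6 kcal/mol and that of the dimethoxymethyl member by -2.5 kcal/mol; the difference between the two changes by 0.1 kcal/mol, from -1.2 kcal/mol to -1.1 kcal/mol.

Within the class (189 counted pairs from 157 reactions), by size, reaction energies shift by 2.5 kcal/mol in the median and differences change by 0.1 kcal/mol; eight in ten differences change by no more than 0.1 kcal/mol; a lower member can be named in electronic energy in 50 pairs: in the zero-point-corrected energy the same member is lower in 48, the other in none, and the call is too close in 2; this pair was itself counted.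

If the pair is a new one of this class, the difference in electronic energy is kept as the estimate in the zero-point-corrected energy, with 0.1 kcal/mol either way covering eight cases out of ten; of the 50 ranked pairs the ranking survives in 48; for a single reaction energy the median shift is 2.5 kcal/mol, two times the difference's 0.1 kcal/mol or more; the 0.1 kcal/mol reflects how the differences scatter, not how accurate the harmonic treatment is.

Held against that rule, this pair's difference changes by 0.1 kcal/mol, within the rule's 0.1 kcal/mol; the ranking is the same both times: the dimethoxymethyl member lies lower in electronic energy and in the zero-point-corrected energy.

How often such an estimate holds was counted on some computed cases of the class; for further cases it may hold less often.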